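`[Pd:2](<-[P:4](c1ccccc1)(C)C)([C@@H:3](C(=O)OC)[CH2:5]c1c(Br)cnn(c1=O)Cc1ccccc1)[Cl:6]`

Next to the metal sit C3, which carries a methyl ester, and C5, which carries a six-membered ring with a pair of adjacent nitrogens, a bromine, a ring carbonyl and a benzyl group. Here is the step: `[Pd:2](<-[P:4](c1ccccc1)(C)C)([C@@H:3](C(=O)OC)[CH2:5]c1c(Br)cnn(c1=O)Cc1ccccc1)[Cl:6]>>[PdH:2]<-1(<-[CH:3](C(OC)=O)=[CH:5]1c1c(cnn(c1=O)Cc1ccccc1)Br)([Cl:6])<-[P:4](C)(c1ccccc1)C`. In kind, the step is a beta-hydride elimination at palladium. The ligands of Pd2 at the start include dimethylphenylphosphine and chloride. Coordinates and energies were taken from OrbMol v2, which is a neural network potential. The drawing leaves it out, but at the start H5 and C5 are already held by Pd2, an agostic contact. By the drawing, Pd2-H5 forms, and C5-H5 breaks; C5 joins Pd2 as part of the bound alkene. At the start C3 stands across Pd2 from P4, at the end the former H5 from Cl6; rearranged forms were not examined. At the end the two groups on the bound alkene stand on opposite sides of the double bond.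

The forecaster had seen the structures, the kind of step and a remark on the starting form, and no number. It reasoned that with C5-H5 already parked in the fourth site of a square-planar palladium alkyl, much of the approach of H5 to Pd2 had been paid for, leaving a short slide of H5 onto the metal while C3-C5 tightened toward a double bond. It judged that chloride opposite H5 left an electron-hungry site that tolerated the growing hydride, that the phosphine opposite C3 loosened Pd2-C3, and that the ester and the electron-poor ring favoured the hydride-alkene side by accepting back-donation from the metal. Against that it weighed an agostic start well stabilised by an acidic C5-H5 bond, a bromo-bearing ring that had to twist as C5 flattened, and a substituted alkene that sat less snugly on the metal. It concluded that the barrier stayed small without vanishing. For the saddle point it pictured Pd2-H5 already near a terminal hydride, the contact forming early on gently sloping ground, and C5-H5 well stretched.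

Now for the calculation. Only this step of the cycle was calculated. At the outset C5-H5 is 1.19 Å, at the top 1.66 Å. On C5-H5 at the transition state the forecaster offered 1.45 Å, which is 0.21 Å too short. Pd2-H5 goes from 1.56 Å at the top to 1.54 Å at the finish. For Pd2-H5 at the saddle point the guess came to 1.60 Å, 0.04 Å too long. The remaining contacts around Pd2 read as follows. At the outset Pd2-C5 is 2.28 Å, at the top 2.23 Å. Pd2-C3 goes from 2.03 Å at the outset to 2.14 Å at the top and to 2.29 Å at the finish. At the top C3-C5 comes to 1.41 Å; it is 1.49 Å at the outset and 1.36 Å at the finish. Pd2-P4 passes from 2.33 Å at the outset to 2.27 Å at the top and to 2.23 Å at the finish. At the outset Pd2-Cl6 is 2.30 Å, at the top 2.36 Å, at the finish 2.40 Å. The angle C3-Pd2-Cl6 is 98° at the outset, 95° at the top and 84° at the finish. OrbMol v2 was fitted to ωB97M-V/def2-TZVPD; a small network trained at that level on similar steps corrected the electronic energies. Zero-point energy is missing from the electronic energies, while a hydrogen moves in this step. The measure is gas-phase electronic energy, from the starting minimum. The path passes over a saddle point 3.8 kcal/mol above the start. A single starting conformer lies behind the barrier. On the barrier the forecaster gave 6.0 kcal/mol, which is 2.2 kcal/mol too high. The end lies at -0.8 kcal/mol against the start, which counts as level.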